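The bonds to be made and broken are read off `C=[CH:8][NH:2]CC(O)[C:6](N)=[O:1]>>C=[CH:8][O:1][C:6]1(N)C(O)C[NH:2]1`: N2-C6 and C8-O1 form, N2-C8 breaks, and C6-O1 drops to a single bond. A class means here the same pattern of bonds that form, break or change their order, between the same elements; its members are steps of two public data sets, computed anew. The reactant `C=[CH:8][NH:2]CC(O)[C:6](N)=[O:1]` is a neutral, open-chain primary amide. Its carbonyl carbon C6 carries O1 through a double bond, an amino group, and a carbon that bears a hydroxyl group and one hydrogen. That carbon is joined to a methylene carbon, and the methylene carbon to N2, so two carbon atoms stand between N2 and C6 in the chain. N2 is a secondary amine nitrogen with one hydrogen, the methylene carbon and C8 as its neighbours. C8 is the inner carbon of a vinyl group: it holds one hydrogen and a double bond to a terminal methylene carbon. The vinyl group therefore passes from N2 to O1, in the same step in which N2 bonds to C6. At the saddle point the reacting atoms form a ring of four atoms: N2, C6, O1 and C8. The double bond of the vinyl group, the amino group and the hydroxyl group appear unchanged on both sides as drawn. The product `C=[CH:8][O:1][C:6]1(N)[NH:2]CC1O` holds a new four-membered ring of N2, C6, the methylene carbon and the hydroxyl-bearing carbon. In it C6 bears four single bonds, to N2, O1, the nitrogen of the amino group and the hydroxyl-bearing carbon; O1 links C6 to the vinyl group, and N2 bears its one hydrogen, C6 and the methylene carbon. Electronic energies in the gas phase, barriers from the minimum at the reactant end of the path; both levels on geometries from B3LYP-D3(BJ)/def2-SVP. Between M06-2X/def2-TZVP and ωB97M-V/def2-TZVP this step's barrier moves by -2.4 kcal/mol: from 86.6 kcal/mol to 84.2 kcal/mol. For that change the class's median is -0.6 kcal/mol over 96 steps computed alike; eight of ten lie between -2.4 kcal/mol and +0.5 kcal/mol; this step lies at the lower edge of that span. Add the class's median to a barrier at M06-2X/def2-TZVP: in eight of ten or more of these steps the sum lay within 1.8 kcal/mol of the barrier at ωB97M-V/def2-TZVP; on a next step of the class allow for as much. For this step too the sum came within the allowance: 86.0 kcal/mol, 1.8 kcal/mol from its barrier at ωB97M-V/def2-TZVP; without the median added the miss is 2.4 kcal/mol; this step is one of the 96 steps counted.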